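How high is the barrier when a single bond between a pair of aromatic rings has to turn all the way round? The step, each time, is the passage of two linked aromatic rings through a common plane. You will follow that step through a trio of molecules, each with its own rings and its own neighbours around the bond that turns. OrbMol v2 (a neural network potential) gave both energies and geometries. Keep your pencil ready, and begin every time with the atoms around the axis, the ones that have to slide past each other.

Start with molecule A, `c1[cH:5][c:2](-[c:8]2[n:7]c(NCCNc3ccc([N+](=O)[O-])c(N)n3)nc[c:4]2-[c:1]2ncccc2)[c:6](Cl)cc1Cl`. C8-C2 joins a pyrimidine ring to a benzene ring, and from the far side of the pyrimidine an ethylene chain runs out to a pyridine ring with amino and nitro groups. What flanks the axis? Of the four atoms beside the axis of molecule A, C6 bears a chlorine, C5 bears a hydrogen, C4 bears an aryl ring and N7 is bare. That aryl ring is a pyridine. Now follow the motion. Going through the plane brings C4 of molecule A past C5 and N7 past C6. The twist about C8-C2 of molecule A goes from about 60° at the start to 6° at the saddle and to about 65° at the end. On the edge where C4 of molecule A faces C5, the closest contact at the saddle point is C1···H5 at 2.16 Å. The group joined through C4-C1 of molecule A turns as well.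

Next comes molecule B, `[c:10]1(ncc[cH:16][c:12]1-[c:14]1[c:11](-[c:15]2cccnc2Cl)[n+]([O-])o[n:13]1)[Cl:9]`. Here C12-C14 joins a pyridine ring to a furoxan ring, and the oxygen outside the furoxan ring sits on the nitrogen bonded to C11. Who stands guard this time? Next to the axis of molecule B, C10 bears a chlorine, C16 bears a hydrogen, C11 bears an aryl ring and N13 is bare. That aryl ring is a second pyridine, with a chlorine of its own. Bring the rings level and see who meets whom. At the transition state C10 of molecule B faces N13 and C16 faces C11. At the saddle point the angle between the two ring planes of molecule B comes to 5°; it is about 90° at the start and about 60° at the end. Where C10 of molecule B passes N13, the nearest approach is Cl9···N13 at 2.87 Å. A turn about C11-C15 of molecule B comes with the motion.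

Last comes molecule C, `[n:18]1nc([c:24]([CH2:22]Oc2cc(Cl)c(cc2)/C=C/c2cc(C(O)=O)ccc2)[n:17]1-[c:23]1[c:20](ccc[c:19]1[Cl:21])Cl)C(C)C`. The axis N17-C23 joins a triazole ring, through one of its nitrogens, to a benzene ring, and an isopropyl group sits further round the triazole. Of the four atoms beside the axis of molecule C, C20 bears a chlorine, C19 bears a chlorine, C24 bears a methylene carbon and N18 is bare. That methylene carbon leads through an ether oxygen to a long arm that ends in a carboxylic acid. Going through the plane brings C24 of molecule C past C19 and N18 past C20. The twist about N17-C23 of molecule C moves from about 75° through 6° in the transition state to about 80°. At the saddle point, where C24 of molecule C meets C19, H22···Cl21 is down to 2.39 Å. Each molecule has a single computed saddle point here, and others may exist.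

You now have the neighbours, the paths and the contacts in front of you. How do the barriers rank? Barriers start from the starting minimum, in gas-phase electronic energy. The calculation returns a 10.8 kcal/mol barrier for molecule A and a saddle point 5.0 kcal/mol above the start for molecule B. It returns a climb of 31.5 kcal/mol to the saddle point for molecule C as well. Each barrier comes from one starting conformer only. Set the answers side by side and read them from the bottom up. The barriers rise in the order molecule B, molecule A, molecule C. Then compare the two ends of each path, which carry the same drawing. The end minus the start of molecule A comes to 0.1 kcal/mol, and the two count as level. The molecules differ in more than the groups next to the axis. Check the other pairs of ends in the same way. End minus start of molecule B is 0.0 kcal/mol, too little to call one the lower. End minus start of molecule C is 0.3 kcal/mol, too little to call one the lower. One last word on where the energies come from. The potential approximates ωB97M-V in def2-TZVPD.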